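We start from the reaction as drawn, `N[C:6](=O)[O:9]O.C[C:8](C)=[CH2:5]>>C[C:8](C)([C:6](N)=O)[CH2:5][O:9]O`. Is it the alkene carbon bearing the two methyl groups whose charge becomes more negative than any other's on the way to the transition state?

One partner is a carbamoyl group tied through oxygen to a hydroperoxy end, the other an alkene with two methyl groups on one carbon and a methylene end. C8-C6 forms, C5-O9 forms and C6-O9 breaks.

For the alkene and the peroxy compound, the reactant end of the path is one complex in which the two partners lie side by side.

The IAO charges on the labelled atoms, at B3LYP-D3(BJ)/def2-SVP, in e, each at the reactant end of the path, at the transition state and at the product end: C6 0.59, 0.51, 0.44; O9 -0.19, -0.23, -0.23; C5 -0.33, -0.08, -0.03; C8 0.05, -0.06, -0.01.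

C8 is the alkene carbon that bears the two methyl groups, and the largest shift toward negative charge among the labelled atoms on the way to the transition state is C8's: 0.11 e. C5 is the methylene end of the same double bond, the carbon that O9 meets, and among the labelled atoms C5 has become more positive by 0.25 e on the way to the transition state, more than any other. By the transition state the larger part of the shift in charge on the labelled atoms has taken place.

Once more in the order reactant end of the path, transition state, product end, the bonds that change have these Wiberg orders (IAO basis, at B3LYP-D3(BJ)/def2-SVP): C8-C6 0.00, 0.41, 0.93; C5-O9 0.00, 0.40, 0.99; C6-O9 1.03, 0.59, 0.00; C8-C5 1.91, 1.32, 0.95.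

The synchronicity at the transition state is 0.98: it is counted only over the bonds that form or break (C8-C6, C5-O9 and C6-O9), not over those that only change their order, and 1 would mean that all of them have gone through the same share of their change in bond order.

Added up over the changing bonds that end at one atom, the Wiberg orders at the reactant end of the path, at the transition state and at the product end come to: C8 (C8-C6 and C8-C5): 1.91, 1.73, 1.88, lowest at the transition state; C5 (C5-O9 and C8-C5): 1.91, 1.72, 1.94, lowest at the transition state.

The reacting atoms, two from the alkene and two from the carbamoyl-oxygen link, make a ring of four atoms at the transition state. For this insertion of the alkene into the carbamoyl-oxygen link the calculation gives a 60.3 kcal/mol barrier in electronic energy above the separated molecules at ωB97M-V/def2-TZVP//B3LYP-D3(BJ)/def2-SVP in the gas phase.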